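`c1ccc([C:3]#[N+:7][S-:8])cc1.C/[CH:4]=[CH:2]/c1ccco1`

Look at the two partners as drawn. In the first, C3 carries a phenyl ring and is joined by a triple bond to N7, and N7 is joined to S8. N7 has a formal plus charge and S8 a formal minus charge. In the second, C4 and C2 share a double bond. C4 carries a methyl group and one hydrogen. C2 carries one hydrogen and a furan ring, attached at the ring carbon next to the oxygen.

The step as drawn is `c1ccc([C:3]#[N+:7][S-:8])cc1.C/[CH:4]=[CH:2]/c1ccco1>>C[C@H:4]1[C:3](c2ccccc2)=[N:7][S:8][C@@H:2]1c1ccco1`.

The step drawn here, read from left to right, is a 1,3-dipolar cycloaddition of a nitrile sulfide to an alkene.

Reading across the arrow, the phenyl-bearing C3 ends up on the methyl-bearing C4, and S8 ends up on the furan-bearing C2. Two bonds form, C3-C4 and S8-C2: one joins carbon to carbon, the other sulfur to carbon. C4-C2 drops to a single bond. C3-N7 is drawn triple on the left and double on the right. The drawn product holds a five-membered ring with sulfur and nitrogen side by side, and it carries no formal charges. In that product, C2 and C4 each hold four different groups. The phenyl ring, the methyl group and the furan ring come through the drawing untouched.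

That is all the drawing offers, and the path itself is what remains to follow, from the two partners to the ring.

The setting, unless another is named: electronic energy, B3LYP-D3(BJ)/def2-SVP, the gas phase, with a barrier measured from the complex of the two partners. By bond order is meant the Wiberg bond order in the IAO basis, by charge the IAO charge.

How high is the climb from the two partners? The calculation gives a barrier of 14.8 kcal/mol at B3LYP-D3(BJ)/def2-SVP in the gas phase, in electronic energy, above the complex of the two partners. Beside it stands a barrier of 19.0 kcal/mol at ωB97M-V/def2-TZVP//B3LYP-D3(BJ)/def2-SVP in the gas phase, in electronic energy, above the complex of the two partners.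

Where on the path does the transition state lie? The transition state is reached at 28% of the stretch of the path in which the bonds change. The two forming bonds have made 26% of their change in bond order at the transition state, on average: by that measure (under 40% early, over 60% late) it is early; where it lies on the way, in per cent of the stretch, is another measure.

Do C3-C4 and S8-C2 change together, or one after the other? Along the path C3-C4 changes before S8-C2. C3-C4 is half changed at 37% of the stretch of the path in which the bonds change, and S8-C2 is half changed at 54% of that stretch.

Now look at the distances between C3 and C4 and between S8 and C2. Once 51% of the stretch of the path in which the bonds change lies behind, the electronic energy at B3LYP-D3(BJ)/def2-SVP in the gas phase has come to 5.4 kcal/mol above the complex of the two partners; C3-C4 measures 1.79 Å (bond order 0.76), S8-C2 measures 2.74 Å (0.43).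

The same two pairs of atoms are the ones to check again, with S8 and C2 being the atoms that complete the ring. Once 100% of that stretch lies behind, the energy has come to -22.5 kcal/mol; C3-C4 measures 1.54 Å (bond order 0.96), S8-C2 measures 2.08 Å (0.82).

The path goes on beyond the point at 100% of that stretch: the energy there is still 6.0 kcal/mol above the minimum at the product end of the path. Overall the step carries a -28.5 kcal/mol reaction energy at B3LYP-D3(BJ)/def2-SVP in the gas phase, in electronic energy, between the minima at the two ends of the path. On the same geometries the more reliable ωB97M-V/def2-TZVP gives this step a reaction energy of -39.5 kcal/mol.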